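`C[N+:10](=[CH2:5])[C-:7](c1cccnc1)/[CH:3]=[C:8](/C)[CH3:9]`

At the transition state of this step, how far has H9 travelled from C9 to C5, and how high is the barrier it has to cross?

The step as drawn is `C[N+:10](=[CH2:5])[C-:7](c1cccnc1)/[CH:3]=[C:8](/C)[CH3:9]>>C[N:10]([CH3:5])/[C:7](c1cccnc1)=[CH:3]\[C:8](C)=[CH2:9]`. The step drawn here, read from left to right, is a [1,6] shift of hydrogen from a methyl group, cis to the dipole on the far carbon of the vinyl group, to the methylene end of a vinyl azomethine ylide, giving an N-methyl-1-aminodiene.

In the reactant, N10 bears a methyl group, is double-bonded to C5 and is singly bonded to C7. C7 carries the formal negative charge and the pyridine ring, and it is joined to C3. C3 is double-bonded to C8, and C8 bears a methyl group as well as C9, the methyl carbon that holds H9. Comparing the two drawings, H9-C5 forms and H9-C9 breaks. In the same step, C9-C8 rises to a double bond, C3-C7 rises to a double bond, C8-C3 drops to a single bond and N10-C5 drops to a single bond.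

Three questions are open. What are the lengths of the two bonds to H9 at the saddle point? How far has each bond come? What charge does the moving hydrogen carry?

For the lengths, the optimised path starts with H9-C9 at 1.12 Å at the reactant end of the path and finishes with H9-C5 at 1.11 Å at the product end of the path. Between them, the saddle point has H9-C5 at 1.50 Å and H9-C9 at 1.29 Å at the transition state.

For the progress of the bonds, note that the charges are IAO charges and the bond orders are of Wiberg's kind, in the IAO basis, at B3LYP-D3(BJ)/def2-SVP. The transition state has a bond order of 0.36 for H9-C5 at the transition state and a bond order of 0.57 for H9-C9. H9-C5 has covered 36% of the way to its product bond order, and H9-C9 has covered 38% of the way to its product bond order. At the transition state, H9-C9 and H9-C5 are about equally far along. The step has a synchronicity of 0.98 at the transition state.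

The other bonds of the chain take part as well, with a bond order of 1.27 for C9-C8 at the transition state, a bond order of 1.34 for C3-C7 and a bond order of 1.46 for C8-C3. The bond to nitrogen shows a bond order of 1.23 for N10-C5.

Where does this place the saddle point between reactant and product? On average the two forming and breaking bonds stand at 37% of their change in bond order. The saddle point is early, and the path runs in one stage.

As for the moving hydrogen, the calculation has H9 with a charge of 0.13 e at the reactant end of the path and H9 with a charge of 0.13 e at the transition state.

Now the height of the barrier. Energies are given in enthalpy at B3LYP-D3(BJ)/def2-TZVP//B3LYP-D3(BJ)/def2-SVP in the gas phase and a barrier is counted from the minimum at the reactant end of the path, unless something else is named. The calculation gives a barrier of 3.9 kcal/mol in enthalpy above the minimum at the reactant end of the path at B3LYP-D3(BJ)/def2-TZVP//B3LYP-D3(BJ)/def2-SVP in the gas phase. The barrier, counted from the reactant at its lowest located minimum, moves by 0.1 kcal/mol on the way from the gas phase into the SMD (solvation model based on density) continuum model of acetonitrile, at B3LYP-D3(BJ)/def2-SVP, in electronic energy: the two values count as about the same.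

Where does the step end? The path arrives at the aminodiene with a reaction energy that comes to -20.0 kcal/mol in enthalpy between the minima at the two ends of the path at B3LYP-D3(BJ)/def2-TZVP//B3LYP-D3(BJ)/def2-SVP in the gas phase.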